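What separates the two ways the allyl group in this molecule can shift from boron to carbon?

In `COC(=O)C[N+:3](=[CH2:8])[B-:6](F)(F)[CH2:4]/[CH:5]=[CH:7]/C` one bond has to be made, C7-C8, and one has to be broken, C4-B6. Let us read the drawing slowly, atom by atom. B6 holds two fluorines and the chain that starts at C4, and it is bonded to N3. N3 carries a formal positive charge, B6 a formal negative charge. N3 is double-bonded to the methylene carbon C8. Along the chain, C4 is joined to C5, and C5 is double-bonded to C7, which bears a methyl group. The ester group stands on a methylene carbon attached to N3, outside the ring of reacting atoms.

Now follow the electron pairs around to the other side of the step. C7 takes up C8 as a new partner and C4 leaves boron. C5-C4 rises to a double bond, C7-C5 drops to a single bond, and N3-C8 drops to a single bond. In the drawn product, N3 and B6 carry no formal charge, and C4 has become the methylene end of a terminal double bond.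

Here is the fork, and it is a fork of names, with the bonds shared. Both paths make and break the very same bonds, and in both the reacting atoms form a ring of six atoms at the transition state. On the allyl shift over the chair, those six atoms lie roughly as in the chair form of cyclohexane. On the allyl shift over the boat, they lie roughly as in the boat form. The product side of the chair path is `[CH2:4]=[CH:5][C@H:7](C)[CH2:8][N:3](CC(=O)OC)[B:6](F)F`, and that of the boat path is `[CH2:4]=[CH:5][C@@H:7](C)[CH2:8][N:3](CC(=O)OC)[B:6](F)F`. These two drawings are mirror images, and the configuration drawn at C7 is arbitrary: the reactant is achiral, so each path gives both enantiomers.

For what comes next, bond orders are Wiberg bond orders in the IAO basis, at B3LYP-D3(BJ)/def2-SVP. With that in hand, here are the open questions. How long are the two changing bonds at each transition state? How far have they come? How high is each barrier, counted from the common reactant?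

Take the chair path. Its saddle point shows 2.08 Å for C7-C8 and 1.80 Å for C4-B6 at the transition state of the allyl shift over the chair path. On average the two forming and breaking bonds stand at 35% of their change in bond order, and the calculation has a synchronicity of 0.81 at the transition state of the allyl shift over the chair path.

Now walk the boat path in the same way. Its saddle point shows 2.11 Å for C7-C8 and 1.90 Å for C4-B6 at the transition state of the allyl shift over the boat path. On average the two forming and breaking bonds stand at 42% of their change in bond order, and the optimised structure has a synchronicity of 0.93 at the transition state of the allyl shift over the boat path.

We can turn to the energies. For these, unless something else is named, barriers are counted from the reactant at its lowest located minimum and given in electronic energy, in the gas phase, at ωB97M-V/def2-TZVP//B3LYP-D3(BJ)/def2-SVP. How high, then, does each saddle point stand? From the allyl shift over the boat path to the allyl shift over the chair path the barrier in electronic energy above the reactant at its lowest located minimum at ωB97M-V/def2-TZVP//B3LYP-D3(BJ)/def2-SVP in the gas phase goes down by 9.3 kcal/mol, from 16.2 kcal/mol to 6.9 kcal/mol. With both barriers on the table, the allyl shift over the chair path is favoured over the allyl shift over the boat path, of the paths computed.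

What about the far side of each path? The reaction energy in electronic energy between the reactant and the product, each at its lowest located minimum at ωB97M-V/def2-TZVP//B3LYP-D3(BJ)/def2-SVP in the gas phase on the allyl shift over the boat path, -25.8 kcal/mol, and that on the allyl shift over the chair path, -26.7 kcal/mol, are about the same. Since enantiomers have the same energy, the small gap can only come from the conformers computed.

Next, where does each transition state sit along its path? Here the transition state of the allyl shift over the chair path is early, and the transition state of the allyl shift over the boat path is central.

Let us put the two saddle points side by side, one bond at a time. For the bond being made, C7-C8 at the transition state of the allyl shift over the boat path, 2.11 Å, and that bond at the transition state of the allyl shift over the chair path, 2.08 Å, are about the same. For the bond being broken, C4-B6 at the transition state of the allyl shift over the boat path, 1.90 Å, is longer than that bond at the transition state of the allyl shift over the chair path, 1.80 Å.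

How far have the bonds come on each path? The mean share of their change in bond order that the two forming and breaking bonds have made at the transition state of the allyl shift over the boat path, 42%, is larger than that at the transition state of the allyl shift over the chair path, 35%. And how evenly do they move? The synchronicity at the transition state of the allyl shift over the chair path, 0.81, is smaller than that at the transition state of the allyl shift over the boat path, 0.93.

Beside the first pair of barriers stands a second: the barrier in electronic energy above the reactant at its lowest located minimum at B3LYP-D3(BJ)/def2-SVP in the gas phase on the allyl shift over the chair path, 4.4 kcal/mol, is lower than that on the allyl shift over the boat path, 12.1 kcal/mol.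

Does the C4-B6 distance at the transition state go along with the barrier here?

In this pair the lower barrier in electronic energy above the reactant at its lowest located minimum at ωB97M-V/def2-TZVP//B3LYP-D3(BJ)/def2-SVP in the gas phase goes with the shorter C4-B6 distance at the transition state.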